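How high is the barrier of this step, when one saddle point can be quoted as so many different numbers?

Start with what the drawing holds: `C1CC[S:4]C1.C[CH2:5][S+:7](C)C>>C[CH2:5][S+:4]1CCCC1.C[S:7]C`. On the right of the plus sign stands a sulfonium ion. S7 carries the positive charge, two methyl groups and an ethyl group, and the methylene end of that ethyl group is C5. The neutral partner is a five-membered ring of four carbons and one sulfur. That sulfur is S4, with a ring carbon on either side of it and no charge. As drawn, S4-C5 forms and C5-S7 breaks, so the ethyl group moves from one sulfur to the other and the charge moves with it.

As drawn, from left to right, this step is a bimolecular transfer of an alkyl group from an onium salt to a sulfide.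

Before any calculation, see what the structures alone might suggest. The forecaster reasoned that both sulfurs enter or leave as neutral sulfides. It expected the two sides to lie close in energy. The forecaster thought the ring would tie back the arms on S4 and leave its lone pairs more accessible. It reasoned that the cyclic sulfonium ion should be a little more stable than the acyclic one, so the reaction should run mildly downhill. The forecaster expected the methyl group on C5 to raise the barrier somewhat against a methyl transfer. It expected a small compensating stabilization from cation-like character at C5.

To put a height on the step, we first need a convention. The level is ωB97M-V/def2-TZVP//B3LYP-D3(BJ)/ma-def2-SVP (with p functions on hydrogen) in a conductor-like polarizable continuum model of acetonitrile, the energies are given in electronic energy and a barrier is counted from the separated molecules, unless something else is named; the geometries were optimised in that medium too. On that footing the saddle point stands at a barrier of 25.4 kcal/mol in electronic energy above the separated molecules at ωB97M-V/def2-TZVP//B3LYP-D3(BJ)/ma-def2-SVP (with p functions on hydrogen) in a conductor-like polarizable continuum model of acetonitrile. For the climb itself, the blind forecast of 20.0 kcal/mol for the barrier in electronic energy above the separated molecules at ωB97M-V/def2-TZVP//B3LYP-D3(BJ)/ma-def2-SVP (with p functions on hydrogen) in a conductor-like polarizable continuum model of acetonitrile lies 5.4 kcal/mol under the calculated value.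

Now keep the same saddle point and change only the kind of energy. With zero-point energy the calculation has a barrier of 24.6 kcal/mol in electronic energy with zero-point energy above the separated molecules at ωB97M-V/def2-TZVP//B3LYP-D3(BJ)/ma-def2-SVP (with p functions on hydrogen) in a conductor-like polarizable continuum model of acetonitrile. Enthalpy brings a barrier of 25.3 kcal/mol in enthalpy above the separated molecules at ωB97M-V/def2-TZVP//B3LYP-D3(BJ)/ma-def2-SVP (with p functions on hydrogen) in a conductor-like polarizable continuum model of acetonitrile. Free energy comes to a barrier of 33.8 kcal/mol in free energy (harmonic, 1 atm) above the separated molecules at ωB97M-V/def2-TZVP//B3LYP-D3(BJ)/ma-def2-SVP (with p functions on hydrogen) in a conductor-like polarizable continuum model of acetonitrile.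

The soft vibrations deserve a word of their own. The treatment of low modes after Grimme gives each vibration an entropy between that of a harmonic oscillator and that of a free rotor, nearer the rotor the softer the vibration, while zero-point energy and enthalpy stay harmonic. Treated this way, the saddle point has a barrier of 35.7 kcal/mol in free energy (low modes after Grimme, 1 atm) above the separated molecules at ωB97M-V/def2-TZVP//B3LYP-D3(BJ)/ma-def2-SVP (with p functions on hydrogen) in a conductor-like polarizable continuum model of acetonitrile.

The standard state is the next choice. Taken as a concentration, it gives a barrier of 31.9 kcal/mol in free energy (harmonic, 1 M) above the separated molecules at ωB97M-V/def2-TZVP//B3LYP-D3(BJ)/ma-def2-SVP (with p functions on hydrogen) in a conductor-like polarizable continuum model of acetonitrile. The same choice with the softened modes gives a barrier of 33.8 kcal/mol in free energy (low modes after Grimme, 1 M) above the separated molecules at ωB97M-V/def2-TZVP//B3LYP-D3(BJ)/ma-def2-SVP (with p functions on hydrogen) in a conductor-like polarizable continuum model of acetonitrile.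

The level of theory comes next, with the geometries left alone. Keeping the structures of the saddle point and of the minima on both sides as B3LYP-D3(BJ)/ma-def2-SVP (with p functions on hydrogen) gave them, the barrier in electronic energy above the separated molecules in a conductor-like polarizable continuum model of acetonitrile is 17.4 kcal/mol at B3LYP-D3(BJ)/ma-def2-SVP (with p functions on hydrogen), 25.1 kcal/mol at M06-2X/def2-TZVP, 22.1 kcal/mol at PBE0-D3(BJ)/def2-TZVP and 25.4 kcal/mol at ωB97M-V/def2-TZVP.

Where does the step lead? The path has a reaction energy of 0.3 kcal/mol in electronic energy between the minima at the two ends of the path at ωB97M-V/def2-TZVP//B3LYP-D3(BJ)/ma-def2-SVP (with p functions on hydrogen) in a conductor-like polarizable continuum model of acetonitrile. The step shows a reaction energy of 0.3 kcal/mol in electronic energy between the separate, relaxed molecules of the two sides at ωB97M-V/def2-TZVP//B3LYP-D3(BJ)/ma-def2-SVP (with p functions on hydrogen) in a conductor-like polarizable continuum model of acetonitrile. The geometry's own method gives a reaction energy of -0.5 kcal/mol in electronic energy between the minima at the two ends of the path at B3LYP-D3(BJ)/ma-def2-SVP (with p functions on hydrogen) in a conductor-like polarizable continuum model of acetonitrile. The blind forecast of -2.0 kcal/mol for the reaction energy in electronic energy between the separate, relaxed molecules of the two sides at ωB97M-V/def2-TZVP//B3LYP-D3(BJ)/ma-def2-SVP (with p functions on hydrogen) in a conductor-like polarizable continuum model of acetonitrile lies 2.3 kcal/mol under the calculated value.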